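Which bonds have to be made and broken in the step `C1CC[S:1]C1.N#Cc1ccc([C:7](=[O:6])[O:9][OH:5])cc1>>C1CC[S:1](=[O:5])C1.N#Cc1ccc([C:7]([OH:6])=[O:9])cc1`, and how does the barrier of that step stand among the steps of its class?

As drawn, from left to right, this step is an oxidation of a sulfide or thiophene at sulfur by a peracid.

S1-O5 forms and H5-O6 forms; O5-H5 breaks and O5-O9 breaks. In the same step C7-O6 drops to a single bond and O9-C7 rises to a double bond.

The sulfide `C1CC[S:1]C1` is a saturated ring of five atoms: S1 and four carbons, each of them a methylene group. S1 is bonded to the two ring carbons beside it and to nothing else, and it carries no formal charge as drawn. The two bonds from S1 to those carbons stand on neither side of the list of changes.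

The peracid `N#Cc1ccc([C:7](=[O:6])[O:9][OH:5])cc1` has its reacting atoms in one chain. C7 is bonded to a carbon of a benzene ring, bears O6 through a double bond and bears O9 through a single bond. O9 is joined to O5, and O5 carries H5, the one hydrogen of the chain. O6 and O5 are thus the two atoms that H5 links in the drawn change, and O5 is the atom that passes from the peracid to the sulfide. A cyano group sits on the benzene ring, para to the carbon that bears C7; neither that group nor the ring has a bond among the changes.

The products are new at these atoms. S1 bears O5 through a double bond in the sulfoxide `[O:5]=[S:1]1CCCC1`, with its ring of five atoms still closed. C7 bears O9 through a double bond and O6, with the former H5 on it, through a single bond in the carboxylic acid `N#Cc1ccc(C(=O)O)cc1`.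

The geometries come from B3LYP-D3(BJ)/def2-SVP; the barriers, electronic energies in the gas phase, count from the complex of the two partners. Counted from the separated molecules this step's barrier at B3LYP-D3(BJ)/def2-SVP is negative, -0.2 kcal/mol: the two first bind to a complex 11.7 kcal/mol below them, and the saddle point still lies below where they started; so the barriers here count from that complex. The depth of the complex is no sharp number here: in a double-zeta basis close partners borrow each other's basis functions, and that lowers both the complex and the transition state by a few kcal/mol against the separated molecules.

At B3LYP-D3(BJ)/def2-SVP this step's barrier is 11.5 kcal/mol, at B3LYP-D3(BJ)/def2-TZVP 8.2 kcal/mol: a move by -3.3 kcal/mol. Over 75 steps of the class, computed alike, that change has a median of -3.3 kcal/mol; its middle eight tenths run from -4.7 kcal/mol to -2.0 kcal/mol: this step lies inside that span. Add the class's median to a barrier at B3LYP-D3(BJ)/def2-SVP: in eight of ten or more of these steps the sum lay within 1.4 kcal/mol of the barrier at B3LYP-D3(BJ)/def2-TZVP; on a next step of the class allow for as much. On this step itself 11.5 kcal/mol with the median added gives 8.2 kcal/mol, 0.0 kcal/mol from the 8.2 kcal/mol at B3LYP-D3(BJ)/def2-TZVP: within that allowance; with nothing added the two barriers lie 3.3 kcal/mol apart; this step is one of the 75 steps counted.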